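Start with what sits around the reacting atoms in `[CH3:9][C@@H:3]([CH:4]=O)C(N)=O`. C3 is the central carbon: it carries the primary amide group, the aldehyde carbon C4, the methyl carbon C9 and one hydrogen of its own. H9 is one of the three hydrogens on C9. The whole step, with labels, is `NC(=O)[C@H:3]([CH:4]=O)[CH3:9]>>NC(=O)[CH:3]=[CH2:9].O=[CH2:4]`.

Read across the arrow. C3-C4 breaks, so the aldehyde group leaves C3. C9-H9 breaks, and C4-H9 forms, so the departing aldehyde carbon picks up the methyl hydrogen and goes off as `[CH2:4]=O`. C9-C3 rises to a double bond, and what remains is the unsaturated amide `[CH2:9]=[CH:3]C(N)=O`. The amide group itself stays as drawn on both sides. At the saddle point the reacting atoms H9, C9, C3 and C4 form a ring of four atoms.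

The saddle point and the minima on both sides of it were optimised at B3LYP-D3(BJ)/def2-SVP in the gas phase; the other levels are single points on those same structures. For anyone who wants to quote a barrier for this fragmentation, the open questions are these. How high is the climb from the reactant? What does the dispersion term contribute to it? And what does the number become at the other levels?

A convention comes before any energy: unless something else is named, an energy here is an electronic energy at B3LYP-D3(BJ)/def2-SVP in the gas phase, and a barrier is counted from the minimum at the reactant end of the path.

The shifts come ahead of the barriers. On the dispersion term, at B3LYP-D3(BJ)/def2-SVP, in electronic energy, the D3(BJ) dispersion term moves the barrier, counted from the minimum at the reactant end of the path, by 0.2 kcal/mol, which counts as about the same. For the remaining level, set against B3LYP-D3(BJ)/def2-SVP, ωB97M-V/def2-TZVP//B3LYP-D3(BJ)/def2-SVP raises the barrier, counted from the minimum at the reactant end of the path, by 2.2 kcal/mol, both in electronic energy in the gas phase.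

Now the barriers themselves, side by side: keeping the structures of the saddle point and of the minima on both sides as B3LYP-D3(BJ)/def2-SVP gave them, the barrier in electronic energy above the minimum at the reactant end of the path in the gas phase is 74.5 kcal/mol at B3LYP-D3(BJ)/def2-SVP, 74.3 kcal/mol at B3LYP/def2-SVP and 76.7 kcal/mol at ωB97M-V/def2-TZVP.

Now the reaction energies, level by level. The geometry's own level yields a reaction energy in electronic energy between the minima at the two ends of the path at B3LYP-D3(BJ)/def2-SVP in the gas phase that comes to 30.2 kcal/mol. With the dispersion term left out, the calculation gives a reaction energy in electronic energy between the minima at the two ends of the path at B3LYP/def2-SVP//B3LYP-D3(BJ)/def2-SVP in the gas phase that comes to 29.1 kcal/mol. The third level has a reaction energy in electronic energy between the minima at the two ends of the path at ωB97M-V/def2-TZVP//B3LYP-D3(BJ)/def2-SVP in the gas phase that comes to 29.6 kcal/mol.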